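`CO[B:7](OC)[CH2:2][C:1]#[CH:5].CC[CH:9]=[O:4]`

Two bonds have to be made, C5-C9 and B7-O4, and one has to be broken, C2-B7, in `CO[B:7](OC)[CH2:2][C:1]#[CH:5].CC[CH:9]=[O:4]>>CC[C@@H:9]([CH:5]=[C:1]=[CH2:2])[O:4][B:7](OC)OC`.

The step drawn here, read from left to right, is a propargylboration of an aldehyde, in which the far end of the triple bond takes the carbonyl carbon over a ring of six.

What stands on the left? One molecule is `[CH:5]#[C:1][CH2:2][B:7](OC)OC`: boron B7 carries two methoxy groups and the methylene carbon C2, and C2 is attached to C1 of a triple bond whose far end, C5, bears a hydrogen. The other molecule is `CC[CH:9]=[O:4]`, propanal, whose carbonyl carbon C9 carries an ethyl group and a hydrogen and is double-bonded to oxygen O4.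

What stands on the right? There is one molecule, `[CH2:2]=[C:1]=[CH:5][C@H:9](CC)[O:4][B:7](OC)OC`. Its carbons C5, C1 and C2 make up an allene with a methylene end at C2. C9 is now a stereocentre, drawn in a single configuration. B7 now has three oxygens around it, O4 and those of the two methoxy groups, which makes the product a borate ester.

What becomes of the bonds among the reacting atoms? B7-O4 places the boron on the former carbonyl oxygen, and C2 ends up free of boron. O4-C9 drops to a single bond. C1-C2 rises to a double bond. C5-C1, drawn triple on the left, is drawn double on the right.

The class is one in which two molecules become one; a reaction energy here is the product side's energy less the reactant side's, taken between the separate, relaxed molecules of the two sides; a single level serves throughout, B3LYP-D3(BJ)/def2-SVP in the gas phase, for geometries and harmonic frequencies too. This step's reaction energy: -47.1 kcal/mol in electronic energy, -43.7 kcal/mol with zero-point energy; the correction is +3.4 kcal/mol. The correction is a change in zero-point energy, the energy that every vibration keeps even at absolute zero: two molecules end as one, so free motion has turned into further vibrations, and the product side holds more zero-point energy. Over all 22,029 computed steps in which two molecules become one, whatever their class, none larger than 28 non-hydrogen atoms, the corrections centre on a median of +4.5 kcal/mol, with four in five between +3.4 kcal/mol and +5.6 kcal/mol; without a class to go by, the estimate is the electronic reaction energy plus 4.5 kcal/mol, give or take 1.1 kcal/mol. That margin comes from the classes counted, most of them cycloadditions, and holds less often outside them. In this one class 34 steps are counted: median correction +3.6 kcal/mol, four fifths of them between +3.1 kcal/mol and +4.2 kcal/mol; this step's own correction lies inside that range. To estimate the reaction energy with zero-point energy of a further step of this class, add 3.6 kcal/mol to its electronic reaction energy and allow 0.6 kcal/mol, as far as that range reaches from the median; the margins told here describe the correction's spread, not the reaction energy's accuracy. On this step the coarser rule gives -42.6 kcal/mol against -43.7 kcal/mol computed: 1.1 kcal/mol apart, inside the coarser rule's margin of 1.1 kcal/mol. The class's rule, worked likewise: -47.1 kcal/mol plus 3.6 kcal/mol gives -43.5 kcal/mol, 0.2 kcal/mol from the computed -43.7 kcal/mol, inside the class's margin of 0.6 kcal/mol; on this step the class's rule is the closer of the two.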